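I look at the drawing: `CC[N+:3](=[CH2:7])[O-:9].C[C:4]#[C:1]C1CCC1>>CC[N:3]1[CH2:7][C:1](C2CCC2)=[C:4](C)[O:9]1`. C7 is a bare methylene end on N3. N3 also carries an ethyl group and O9. On the other molecule, C4 carries a methyl group and C1 carries a cyclobutyl ring. I mark C7-C1 as a new bond. I mark O9-C4 as a new bond. C7-N3 drops to a single bond. C1-C4 drops to a double bond. The ring in the product holds N3, C7, C1, C4 and O9.

The step drawn here, read from left to right, is a 1,3-dipolar cycloaddition of a nitrone to an alkyne.

Now I think about how hard this should be. The forecaster reasoned that the methyl and cyclobutyl groups would leave the triple bond unpolarized. The forecaster argued that neither group would give the alkyne conjugative activation. Such an alkyne should face a barrier above that of a terminal or electron-poor alkyne. And the energy of the whole step? The forecaster reasoned that two pi bonds would be traded for two sigma bonds. It thought that turning a triple bond into a double bond would add to that gain. It reasoned that the new ring and the lost dipole would take some of the gain back. The step should run strongly downhill on those terms.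

Now I need real energies. The level is ωB97M-V/def2-TZVP//B3LYP-D3(BJ)/def2-SVP in the gas phase, the energies are given in electronic energy and a barrier is counted from the separated molecules, unless something else is named. I commit to one number for the climb. The calculation gives a 14.6 kcal/mol barrier at ωB97M-V/def2-TZVP//B3LYP-D3(BJ)/def2-SVP in the gas phase, in electronic energy, above the separated molecules. The blind forecast of 20.0 kcal/mol for the barrier in electronic energy above the separated molecules at ωB97M-V/def2-TZVP//B3LYP-D3(BJ)/def2-SVP in the gas phase proved 5.4 kcal/mol too high.

That number depends on its zero. I move the zero to the minimum where the partners sit together. From there I get a 20.2 kcal/mol barrier at ωB97M-V/def2-TZVP//B3LYP-D3(BJ)/def2-SVP in the gas phase, in electronic energy, above the complex of the two partners. I check the gap between the two zeros with the geometry's own method. Counted from the complex of the two partners the barrier in electronic energy at B3LYP-D3(BJ)/def2-SVP in the gas phase is 7.8 kcal/mol higher than counted from the separated molecules. The depth of the complex is no sharp number here: in a double-zeta basis close partners borrow each other's basis functions, and that lowers both the complex and the transition state by a few kcal/mol against the separated molecules.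

Now I turn to the method. I put the four values side by side. Keeping the structures of the saddle point and of the minima on both sides as B3LYP-D3(BJ)/def2-SVP gave them, the barrier in electronic energy above the separated molecules in the gas phase is 9.8 kcal/mol at B3LYP-D3(BJ)/def2-SVP, 9.0 kcal/mol at B3LYP-D3(BJ)/6-31G(d), 14.8 kcal/mol at ωB97X-D/6-311+G(d,p) and 14.6 kcal/mol at ωB97M-V/def2-TZVP. I take the shifts one at a time. Set against B3LYP-D3(BJ)/def2-SVP, B3LYP-D3(BJ)/6-31G(d)//B3LYP-D3(BJ)/def2-SVP moves the barrier, counted from the separated molecules, by 0.8 kcal/mol: the two values count as about the same; both barriers are in electronic energy in the gas phase. Set against B3LYP-D3(BJ)/def2-SVP, ωB97X-D/6-311+G(d,p)//B3LYP-D3(BJ)/def2-SVP raises the barrier, counted from the separated molecules, by 5.0 kcal/mol; both barriers are in electronic energy in the gas phase.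

The continuum models come last. I take acetonitrile. At B3LYP-D3(BJ)/def2-SVP, in electronic energy, a conductor-like polarizable continuum model of acetonitrile in place of the gas phase raises the barrier, counted from the separated molecules, by 3.6 kcal/mol; at B3LYP-D3(BJ)/def2-SVP, in electronic energy, the SMD (solvation model based on density) continuum model of acetonitrile in place of the gas phase raises the barrier, counted from the separated molecules, by 3.6 kcal/mol. Then I take toluene. At B3LYP-D3(BJ)/def2-SVP, in electronic energy, a conductor-like polarizable continuum model of toluene in place of the gas phase raises the barrier, counted from the separated molecules, by 2.0 kcal/mol; at B3LYP-D3(BJ)/def2-SVP, in electronic energy, the SMD (solvation model based on density) continuum model of toluene in place of the gas phase raises the barrier, counted from the separated molecules, by 2.6 kcal/mol.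

I follow the step to its end. The path has a -42.4 kcal/mol reaction energy at ωB97M-V/def2-TZVP//B3LYP-D3(BJ)/def2-SVP in the gas phase, in electronic energy, between the minima at the two ends of the path. I also get a -38.8 kcal/mol reaction energy at B3LYP-D3(BJ)/def2-SVP in the gas phase, in electronic energy, between the minima at the two ends of the path. I finish with a -49.3 kcal/mol reaction energy at ωB97M-V/def2-TZVP//B3LYP-D3(BJ)/def2-SVP in the gas phase, in electronic energy, between the separate, relaxed molecules of the two sides. The blind forecast of -38.0 kcal/mol for the reaction energy in electronic energy between the separate, relaxed molecules of the two sides at ωB97M-V/def2-TZVP//B3LYP-D3(BJ)/def2-SVP in the gas phase proved 11.3 kcal/mol too high.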